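The forecaster could see the two drawn structures, the bonds that change, and the method that was to be applied. It saw no energy, no length and no bond order. The reactant is `C[C:1]1(N)CC(N)[CH:7]1[OH:4]`, a four-membered carbon ring. C1 bears a methyl group and an amino group, and its ring neighbour C7 bears the hydroxyl group made of O4 and H4. The product is the open chain `CC(N)CC(N)C=O`.

What has to happen can be read from the drawings. The ring bond C1-C7 breaks. O4-H4 breaks, and C1-H4 forms, which leaves the hydrogen on the carbon that was cut loose. C7-O4 rises to a double bond, and C7 ends as the carbon of an aldehyde. The reacting atoms H4, O4, C7 and C1 form a ring of four atoms at the transition state.

How high did the climb look from there? The forecaster reasoned that a hydrogen shift through such a tight ring would be costly, because the hydrogen would have to travel through a poorly aligned geometry. It thought that negative charge would gather on C1 as the ring bond stretches, and that the methyl and amino groups would make C1 a poor place for that charge. Opening the small ring was expected to give some energy back. The barrier should still be high, in the forecaster's view.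

What of the geometry? The forecaster expected the carbon-carbon cleavage to run ahead of the hydrogen migration. C1-C7 should therefore be stretched clearly beyond a single bond, and O4-H4 was expected to be only moderately elongated. The forecaster judged that the energy released and the difficulty of the shift would balance, so that the transition state should lie about midway.

Now the lengths. The ring bond starts from a C1-C7 distance of 1.58 Å at the reactant end of the path, and the optimised saddle point has a C1-C7 distance of 2.01 Å at the transition state. For this bond, the forecast of 2.12 Å for C1-C7 is 0.11 Å longer than the calculated value and counts as a hit.

The hydroxyl bond starts from an O4-H4 distance of 0.97 Å at the reactant end of the path and stands at an O4-H4 distance of 1.32 Å at the transition state. The forecast of 1.25 Å for O4-H4 is 0.07 Å shorter than the calculated value and counts as a hit. The new bond to carbon shows a C1-H4 distance of 1.66 Å.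

How far have the bonds come? A note on the measures: the bond orders are of Wiberg's kind, in the IAO basis and the charges are IAO charges, at B3LYP-D3(BJ)/def2-SVP. By that count C1-C7 has covered 53% of the way to its product bond order at the transition state, O4-H4 has covered 70% of the way to its product bond order, and C1-H4 has covered 13% of the way to its product bond order. In the calculation the three forming and breaking bonds have made 46% of their change in bond order on average. On the place of the saddle point along the path: the blind forecast that the transition state would be central holds: this is a central transition state.

The energy remains. As a convention, energies are given in electronic energy at ωB97M-V/def2-TZVP//B3LYP-D3(BJ)/def2-SVP in the gas phase, unless something else is named, and a barrier is counted from the minimum at the reactant end of the path. The two ends of the path are separated by a reaction energy of -9.1 kcal/mol in electronic energy between the minima at the two ends of the path at ωB97M-V/def2-TZVP//B3LYP-D3(BJ)/def2-SVP in the gas phase. The calculation finds a barrier in electronic energy above the minimum at the reactant end of the path at ωB97M-V/def2-TZVP//B3LYP-D3(BJ)/def2-SVP in the gas phase that comes to 76.2 kcal/mol. Against that number, the blind forecast of 52.0 kcal/mol for the barrier in electronic energy above the minimum at the reactant end of the path at ωB97M-V/def2-TZVP//B3LYP-D3(BJ)/def2-SVP in the gas phase lies 24.2 kcal/mol under the calculated value.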